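The dipole `C1CC1[N+:6](=[CH2:7])[O-:1]` and the alkene `C[C:3](C)=[CH:8]C(F)(F)F` can combine along four paths, and all four start from these same two molecules. In the dipole, C7 is doubly bonded to N6, N6 carries the cyclopropyl ring and a positive formal charge, and O1 carries the negative one. In the alkene, C3 bears two methyl groups, C8 bears one hydrogen and the trifluoromethyl group, and a double bond joins the two carbons. One fork concerns the bonds. If the trifluoromethyl-bearing carbon C8 meets oxygen, the reaction is `C1CC1[N+:6](=[CH2:7])[O-:1].C[C:3](C)=[CH:8]C(F)(F)F>>C[C:3]1(C)[CH2:7][N:6](C2CC2)[O:1][C@H:8]1C(F)(F)F`: C7-C3 and O1-C8 form, and the drawn product is `C[C:3]1(C)[CH2:7][N:6](C2CC2)[O:1][C@H:8]1C(F)(F)F`. If C8 meets carbon, the reaction is `C1CC1[N+:6](=[CH2:7])[O-:1].C[C:3](C)=[CH:8]C(F)(F)F>>C[C:3]1(C)[O:1][N:6](C2CC2)[CH2:7][C@H:8]1C(F)(F)F`: C7-C8 and O1-C3 form, and the endo path ends in `C[C:3]1(C)[O:1][N:6](C2CC2)[CH2:7][C@H:8]1C(F)(F)F`. The other fork goes by name. Within one orientation the same bonds form, and the two paths are called endo and exo. At oxygen, both paths end in the same drawn product. At carbon, the exo path ends in `C[C:3]1(C)[O:1][N:6](C2CC2)[CH2:7][C@@H:8]1C(F)(F)F`, the mirror image of the product drawn for the endo path, but the drawn hand is arbitrary, as each path gives both enantiomers. On all four paths C7-N6 drops to a single bond, and C3-C8 drops to a single bond as well. The reacting atoms form a ring of five atoms each time. Which of the four paths has the lowest barrier? Does the choice of orientation weigh more than the choice between endo and exo? What goes along with the barrier across the series?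

For the saddle points, the bond orders are of Wiberg's kind, in the IAO basis and the charges are IAO charges, at B3LYP-D3(BJ)/def2-SVP. The optimised structures have lengths of 2.05 Å for C7-C3 and 2.13 Å for O1-C8 at the transition state of the exo trifluoromethyl-bearing carbon at oxygen path, and lengths of 2.13 Å for C7-C8 and 2.10 Å for O1-C3 at the transition state of the endo trifluoromethyl-bearing carbon at carbon path. The two remaining structures have lengths of 2.10 Å for C7-C3 and 2.11 Å for O1-C8 at the transition state of the endo trifluoromethyl-bearing carbon at oxygen path, and lengths of 2.23 Å for C7-C8 and 2.09 Å for O1-C3 at the transition state of the exo trifluoromethyl-bearing carbon at carbon path. How far has each new bond come on the exo path at carbon? C7-C8 and O1-C3 are about equally far along at the transition state of the exo trifluoromethyl-bearing carbon at carbon path.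

For the energies, unless the sentence names something else, read every energy as electronic energy at ωB97M-V/def2-TZVP on geometries from B3LYP-D3(BJ)/def2-SVP in the gas phase and every barrier as measured from the separated molecules. With the four saddle points in hand, the calculation arrives at the barriers, in rising order of the barrier in electronic energy above the separated molecules at ωB97M-V/def2-TZVP//B3LYP-D3(BJ)/def2-SVP in the gas phase: the endo trifluoromethyl-bearing carbon at carbon path, 10.0 kcal/mol; the exo trifluoromethyl-bearing carbon at carbon path, 12.7 kcal/mol; the exo trifluoromethyl-bearing carbon at oxygen path, 15.0 kcal/mol; the endo trifluoromethyl-bearing carbon at oxygen path, 18.8 kcal/mol. Within the orientation that brings C8 to carbon, the endo trifluoromethyl-bearing carbon at carbon path is favoured over the exo trifluoromethyl-bearing carbon at carbon path, of the paths computed, and the barrier in electronic energy above the separated molecules at ωB97M-V/def2-TZVP//B3LYP-D3(BJ)/def2-SVP in the gas phase of the endo trifluoromethyl-bearing carbon at carbon path lies 2.7 kcal/mol below that of the exo trifluoromethyl-bearing carbon at carbon path. Across the two orientations, the barrier in electronic energy above the separated molecules at ωB97M-V/def2-TZVP//B3LYP-D3(BJ)/def2-SVP in the gas phase of the exo trifluoromethyl-bearing carbon at oxygen path lies 5.0 kcal/mol above that of the endo trifluoromethyl-bearing carbon at carbon path. For the two endo paths, the barrier in electronic energy above the separated molecules at ωB97M-V/def2-TZVP//B3LYP-D3(BJ)/def2-SVP in the gas phase of the endo trifluoromethyl-bearing carbon at carbon path lies 8.8 kcal/mol below that of the endo trifluoromethyl-bearing carbon at oxygen path.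

Where on the path does each saddle point stand? The transition state of the exo trifluoromethyl-bearing carbon at oxygen path is central, and the transition state of the endo trifluoromethyl-bearing carbon at carbon path is central. Of the other two, the transition state of the endo trifluoromethyl-bearing carbon at oxygen path is central, and the transition state of the exo trifluoromethyl-bearing carbon at carbon path is early.

Which charges do C3 and C8 carry at each saddle point? With O1 meeting C8, the exo path shows a charge of 0.01 e on C3 at the transition state of the exo trifluoromethyl-bearing carbon at oxygen path and a charge of -0.16 e on C8. The endo path of that orientation shows a charge of 0.01 e on C3 at the transition state of the endo trifluoromethyl-bearing carbon at oxygen path and a charge of -0.15 e on C8. With O1 meeting C3, the exo path shows a charge of 0.12 e on C3 at the transition state of the exo trifluoromethyl-bearing carbon at carbon path and a charge of -0.27 e on C8. The endo path of that orientation shows a charge of 0.12 e on C3 at the transition state of the endo trifluoromethyl-bearing carbon at carbon path and a charge of -0.25 e on C8.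

Now the products of the four paths come into view, in rising order of the reaction energy in electronic energy between the separate, relaxed molecules of the two sides at ωB97M-V/def2-TZVP//B3LYP-D3(BJ)/def2-SVP in the gas phase: the endo trifluoromethyl-bearing carbon at carbon path, -36.8 kcal/mol, and the exo trifluoromethyl-bearing carbon at carbon path, -36.8 kcal/mol, about the same; the endo trifluoromethyl-bearing carbon at oxygen path, -33.1 kcal/mol, and the exo trifluoromethyl-bearing carbon at oxygen path, -33.1 kcal/mol, about the same. Does the reaction energy go along with the barrier here?

Among the four paths, in every pair that differs in both, the lower barrier in electronic energy above the separated molecules at ωB97M-V/def2-TZVP//B3LYP-D3(BJ)/def2-SVP in the gas phase goes with the lower reaction energy between the separate, relaxed molecules of the two sides; in two further pairs the barrier differs though the reaction energy does not.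

Next comes the oxygen of the dipole, in rising order of the charge on O1 at the transition state: the endo trifluoromethyl-bearing carbon at carbon path, -0.45 e, and the exo trifluoromethyl-bearing carbon at carbon path, -0.44 e, about the same; the exo trifluoromethyl-bearing carbon at oxygen path, -0.41 e, and the endo trifluoromethyl-bearing carbon at oxygen path, -0.40 e, about the same. Does the charge on O1 go along with the barrier here?

Among the four paths, in every pair that differs in both, the lower barrier in electronic energy above the separated molecules at ωB97M-V/def2-TZVP//B3LYP-D3(BJ)/def2-SVP in the gas phase goes with the more negative charge on O1 at the transition state; in two further pairs the barrier differs though that charge does not.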